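`CC[S@@:3]([CH2:6][CH3:9])=[N:4]S(=O)(=O)c1ccccc1Cl`

Sulfur S3 carries two ethyl groups and is doubly bonded to nitrogen N4, and N4 bears a sulfonyl group with a chlorinated benzene ring on it. One of the ethyl groups is the one that reacts: its methylene carbon C6 is bonded to S3, its methyl carbon C9 stands next to C6, and H9 is one of the hydrogens on C9. The other ethyl group and the sulfonyl group stay as drawn on both sides of the arrow.

The reaction as drawn is `CC[S@@:3]([CH2:6][CH3:9])=[N:4]S(=O)(=O)c1ccccc1Cl>>[CH2:9]=[CH2:6].CC[S:3][NH:4]S(=O)(=O)c1ccccc1Cl`. As drawn, from left to right, this step is a syn elimination of a sulfilimine over five centres, the nitrogen taking the beta hydrogen, giving an alkene and a sulfenamide.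

Reading the two sides against each other, H9 leaves C9 and ends on N4: the H9-C9 bond breaks and the H9-N4 bond forms. The C6-S3 bond breaks in the same step, and the C9-C6 bond rises to a double bond. The sulfur keeps its remaining ethyl group, and its link to the nitrogen is drawn single in the product.

All of this passes over one saddle point. How high is it? That question opens two others: from which point on the reactant side is the climb counted, and at which level of theory is the energy taken?

To begin with one fixed setting, the setting, unless another is named: electronic energy, ωB97M-V/def2-TZVP//B3LYP-D3(BJ)/def2-SVP, the gas phase, with a barrier measured from the reactant at its lowest located minimum. In these terms the calculation arrives at a barrier of 34.6 kcal/mol at ωB97M-V/def2-TZVP//B3LYP-D3(BJ)/def2-SVP in the gas phase, in electronic energy, above the reactant at its lowest located minimum.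

The reactant is a single molecule. The same saddle point also has a barrier of 33.3 kcal/mol at ωB97M-V/def2-TZVP//B3LYP-D3(BJ)/def2-SVP in the gas phase, in electronic energy, above the minimum at the reactant end of the path.

The level of theory is the next thing open. The geometries stay as they are, and only the evaluation of the energy is exchanged. The barrier in electronic energy above the reactant at its lowest located minimum in the gas phase, always with the saddle point and the minima on both sides as optimised at B3LYP-D3(BJ)/def2-SVP, comes to 23.1 kcal/mol at B3LYP-D3(BJ)/def2-SVP, 26.6 kcal/mol at B3LYP/6-31G(d), 28.4 kcal/mol at M06-2X/6-311+G(d,p), 31.0 kcal/mol at PBE0-D3(BJ)/def2-TZVP and 34.6 kcal/mol at ωB97M-V/def2-TZVP.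

Each shift can be read against the level at which the geometries were optimised. Taking three of the levels in turn, set against B3LYP-D3(BJ)/def2-SVP, B3LYP/6-31G(d)//B3LYP-D3(BJ)/def2-SVP raises the barrier, counted from the reactant at its lowest located minimum, by 3.5 kcal/mol; both barriers are in electronic energy in the gas phase. Then, set against B3LYP-D3(BJ)/def2-SVP, M06-2X/6-311+G(d,p)//B3LYP-D3(BJ)/def2-SVP raises the barrier, counted from the reactant at its lowest located minimum, by 5.3 kcal/mol; both barriers are in electronic energy in the gas phase. In the same comparison, set against B3LYP-D3(BJ)/def2-SVP, PBE0-D3(BJ)/def2-TZVP//B3LYP-D3(BJ)/def2-SVP raises the barrier, counted from the reactant at its lowest located minimum, by 7.9 kcal/mol; both barriers are in electronic energy in the gas phase.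

Where does the step lead? The alkene and the sulfenamide stand at the product end of the path. The step closes with a reaction energy of -6.1 kcal/mol at B3LYP-D3(BJ)/def2-SVP in the gas phase, in electronic energy, between the minima at the two ends of the path. The same path carries a reaction energy of 1.4 kcal/mol at ωB97M-V/def2-TZVP//B3LYP-D3(BJ)/def2-SVP in the gas phase, in electronic energy, between the minima at the two ends of the path.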